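`CC(=O)O[C:6]([CH:9]=[CH2:2])=[CH2:5].NC(=O)[CH:1]=[CH2:8]`

What does the group on C6 do to the barrier when a diene closes a ring with `C=CC(N)=O`?

The two dienes are `C=CC(=C)OC(C)=O`, the acetoxy member, and `C=CC(=C)C`, the methyl member, and the partner `C=CC(N)=O` is the same in both. With labels on the reacting atoms, the reactions are `CC(=O)O[C:6]([CH:9]=[CH2:2])=[CH2:5].NC(=O)[CH:1]=[CH2:8]>>CC(=O)O[C:6]1=[CH:9][CH2:2][CH2:8][C@@H:1](C(N)=O)[CH2:5]1` and `C[C:6]([CH:9]=[CH2:2])=[CH2:5].NC(=O)[CH:1]=[CH2:8]>>C[C:6]1=[CH:9][CH2:2][CH2:8][C@H:1](C(N)=O)[CH2:5]1`. Both products hold a six-membered ring. C2-C8 forms and C5-C1 forms, and these are the two new bonds. C6 takes on no new partner itself. It carries the group that is varied here, and it stands next to C5, an atom that gains a bond. C9-C6 rises to a double bond, while C6-C5, C2-C9 and C8-C1 each drop to a single bond.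

The drawings leave two questions open. Does the change of group shift the barrier, and in which direction? And does the change show at C5-C1, the new bond next to it, or at C2-C8, at the other end of the diene?

Take the barrier. Unless something else is named, an energy here is an electronic energy at ωB97M-V/def2-TZVP on geometries from B3LYP-D3(BJ)/def2-SVP in the gas phase, and a barrier is counted from the separated molecules. In the calculation, going from the methyl member to the acetoxy member lowers the barrier in electronic energy above the separated molecules at ωB97M-V/def2-TZVP//B3LYP-D3(BJ)/def2-SVP in the gas phase by 4.3 kcal/mol, from 18.4 kcal/mol to 14.1 kcal/mol.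

What do the two transition states look like? In the acetoxy member the reacting atoms form a ring of six atoms, exo, with the amide carbonyl group s-cis to the C8-C1 double bond. In the methyl member they form a ring of six atoms, exo, with the amide carbonyl group s-cis to the C8-C1 double bond.

How long is C5-C1, the new bond beside the group, at each saddle point, and how does it compare with C2-C8? C5-C1 at the transition state of the acetoxy member, 2.40 Å, is longer than C2-C8, 2.12 Å, and C5-C1 at the transition state of the methyl member, 2.41 Å, is longer than C2-C8, 2.11 Å.

By bond order is meant the Wiberg bond order in the IAO basis, at B3LYP-D3(BJ)/def2-SVP. With that measure in hand, how do the two members compare across both new bonds? The two members are about the same in the C2-C8 distance, the C5-C1 distance, the share of its change in bond order that C2-C8 has made and the share of its change in bond order that C5-C1 has made, all at the transition state.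

Where on the path does the saddle point lie? The transition state is early in both members.

Where does the step end? The reaction energy in electronic energy between the separate, relaxed molecules of the two sides at ωB97M-V/def2-TZVP//B3LYP-D3(BJ)/def2-SVP in the gas phase for the acetoxy member, -53.7 kcal/mol, is lower than that for the methyl member, -47.1 kcal/mol.

How do the two members stand with the method used for the geometries? The barrier in electronic energy above the separated molecules at B3LYP-D3(BJ)/def2-SVP in the gas phase for the acetoxy member, 8.5 kcal/mol, is lower than that for the methyl member, 11.8 kcal/mol.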